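`O[CH:9]=[CH2:4].N[CH:8](N)[CH:7](N)N`

The ring in which the bonds change has six atoms at the saddle point, C9, C4, H8, C8, C7 and H7, and the reaction is drawn as `O[CH:9]=[CH2:4].N[CH:8](N)[CH:7](N)N>>N[C:8](N)=[C:7](N)N.O[CH2:9][CH3:4]`. What changes in this step is this: two carbon-hydrogen bonds form, two carbon-hydrogen bonds break, a carbon-carbon single bond becomes a double bond and a carbon-carbon double bond becomes a single bond; the class of this step holds steps that start from two molecules, taken from a public data set and computed anew, that share one pattern of such changes with it. Of a structure only the changing bonds, and which of them have an atom in common, decide on membership; 10 non-hydrogen atoms is the largest member's size. One partner is ethenol, a simple enol: C9 bears the hydroxyl group and one hydrogen, and C4 is the methylene end of the C9-C4 double bond. The other partner is an ethane with two amino groups on each carbon: C7 and C8 are joined by a single bond, and each bears two amino groups and one hydrogen, H7 on C7 and H8 on C8. On the ethane side, H7-C7 breaks and H8-C8 breaks. On the enol side, C9-H7 forms at the hydroxyl-bearing carbon and C4-H8 forms at the methylene end. In the same step C9-C4 drops to a single bond and C7-C8 rises to a double bond. The new double bond makes tetraaminoethene, with two amino groups on each of C7 and C8; the new carbon-hydrogen bonds make ethanol, with C9 now a methylene carbon bearing the hydroxyl group and C4 a methyl carbon. Both barriers count from the separated molecules, at B3LYP-D3(BJ)/def2-SVP in the gas phase, with geometries and harmonic frequencies of that level; in this class two molecules meet at the saddle point. Zero-point energy is what a molecule's vibrations keep at absolute zero; a barrier takes in its change from starting point to saddle point. This step's barrier: 43.0 kcal/mol in electronic energy, 39.9 kcal/mol with zero-point energy; the correction is -3.1 kcal/mol. 74 steps counted for the class: a median correction of -3.3 kcal/mol, four in five between -4.0 kcal/mol and -2.7 kcal/mol; this step's correction lies inside that range. With 3.3 kcal/mol taken off, the electronic barrier met the barrier with zero-point energy within 0.7 kcal/mol in at least four of five counted steps; the same serves for a further step of the class. What the median correction gives here, 39.7 kcal/mol, misses the computed 39.9 kcal/mol by 0.2 kcal/mol: inside the margin.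

How often such an estimate holds was counted on some computed cases of the class; for further cases it may hold less often.

This step's electronic barrier is better taken from ωB97M-V/def2-TZVP, which on the same geometries gives 57.3 kcal/mol.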